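Two bonds have to change in `CC(C)(C)[N:8](C)[O:1][CH:5](C)O>>CC(C)(C)[N+:8](C)([O-:1])[CH:5](C)O`. C5-N8 forms. C5-O1 breaks. In this step, as in every member of its class, a carbon-nitrogen bond forms and a carbon-oxygen bond breaks; the members are steps that start from one molecule, all from two public data sets and recomputed here. The sorting looks at the changing bonds and at which of them share an atom, at nothing beyond in the molecule; the members hold up to 10 non-hydrogen atoms.

The reactant is a single uncharged open-chain molecule, and its three reacting atoms lie in a row: C5, then O1, then N8. N8 carries three single bonds, one to O1, one to a methyl group and one to a tert-butyl group, and it holds no hydrogen. O1 is an oxygen with two single bonds, one to N8 and one to C5, and it holds no hydrogen either. Besides O1, C5 carries a hydrogen, a methyl group and a hydroxyl group. C5 therefore starts with two oxygens on it, and of these only the hydroxyl oxygen has a hydrogen. The drawing marks no stereochemistry at C5. C5 and N8 share no bond in the reactant, and O1 is the atom between them. The carbon C5 has to pass from O1 to the neighbouring N8.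

In the product, the new bond is C5-N8. N8 now bears four single bonds and a formal positive charge. O1 is bonded to N8 alone and bears a formal negative charge. The two formal charges cancel, and the product is a neutral amine oxide. C5 now bears N8 and a single oxygen, that of the hydroxyl group.

Counted from the minimum at the reactant end of the path: electronic energies, gas phase, geometries from B3LYP-D3(BJ)/def2-SVP throughout. Between B3LYP/def2-SVP and B3LYP-D3(BJ)/def2-SVP this step's barrier moves by -2.1 kcal/mol: from 72.8 kcal/mol to 70.7 kcal/mol. That move has a median of -0.8 kcal/mol in its class (120 steps computed alike) and runs from -1.8 kcal/mol to -0.2 kcal/mol in eight of ten: this step lies under the lower end of that span. Here the allowance outweighs the class's median move, -0.8 kcal/mol; take the barrier at B3LYP/def2-SVP of a next step computed alike and add the median of its class; the barrier at B3LYP-D3(BJ)/def2-SVP should lie within 1.0 kcal/mol of that: it held in eight of ten or more of these steps. Taken as it is, this step's barrier at B3LYP/def2-SVP misses the one at B3LYP-D3(BJ)/def2-SVP by 2.1 kcal/mol; once the median is added the distance is 1.3 kcal/mol (the sum: 72.0 kcal/mol): outside the allowance. This step is one of the 120 steps counted.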